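Let us stand where the forecaster stood. On the board are the two structures, the bonds that change, the level and the medium. Nobody at that point has a single number from the calculation: no energy, no length, no charge. So we write the step out and look at it: `CC(C)/[CH:9]=[S+:7]/[O-:1].CC[C:8](C)=[CH2:2]>>CC[C@@:8]1(C)[O:1][S:7][C@@H:9](C(C)C)[CH2:2]1`.

As drawn, from left to right, this step is a 1,3-dipolar cycloaddition of a sulfine (a thiocarbonyl oxide) to an alkene.

Partner A is `CC(C)/[CH:9]=[S+:7]/[O-:1]`, which bears O1, S7 and C9, and partner B is `[CH2:2]=[C:8](C)CC`, which bears C2 and C8. Let us read the atoms off the drawing. In partner A, S7 stands between O1 and C9, and C9 carries the isopropyl group and one hydrogen. In partner B, C2 is the methylene end of the double bond, and C8 carries a methyl group and an ethyl group. The product is a five-membered ring of O1, S7, C9, C2 and C8, so C9-C2 and O1-C8 are the two bonds that form.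

The forecaster reasoned that C9 would be the electrophilic end of the dipole and would bond to C2 as the more nucleophilic site. The forecaster expected the negative oxygen O1 to close onto C8, where a partial positive charge would develop. That charge pattern should make the transition state markedly asynchronous, with C9-C2 well advanced and O1-C8 lagging. The forecaster guessed a length for each forming bond, with O1-C8 the longer of the two. The forecaster judged that a moderately reactive dipole meeting an unactivated alkene should set the height of the barrier. The forecaster concluded that one advanced bond and one lagging bond in an already shaped ring would make a central transition state.

Now we open the calculation and go to the saddle point. The saddle point carries a single imaginary frequency of 366i cm-1, and the path has a single stage. The reacting atoms form a ring of five atoms there, in the exo arrangement.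

We take the carbon-carbon contact, where the optimised structure has C9-C2 at 2.19 Å at the transition state. The forecast of 2.15 Å for C9-C2 came out 0.04 Å too short, which counts as a hit.

On the oxygen side the same structure has O1-C8 at 2.33 Å. The forecast of 2.45 Å for O1-C8 came out 0.12 Å too long, which counts as a hit.

For scale, the finished ring has C9-C2 at 1.54 Å at the product end of the path and O1-C8 at 1.45 Å. The motion across the saddle point is worth a look too: C9-C2 makes up 64% of the stretching of the two forming bonds in the imaginary mode, and O1-C8 makes up 36% of the stretching of the two forming bonds in the imaginary mode.

How far have the bonds come, then? By bond order is meant the Wiberg bond order in the IAO basis, by charge the IAO charge, at B3LYP-D3(BJ)/def2-SVP. At the saddle point we find a C9-C2 bond order of 0.39 at the transition state and an O1-C8 bond order of 0.23. The bonds that the partners bring with them stand at a C9-S7 bond order of 1.31, a C2-C8 bond order of 1.52 and an S7-O1 bond order of 1.14. C9-C2 has covered 39% of the way to its product bond order, and O1-C8 has covered 25% of the way to its product bond order. On average the two forming bonds stand at 32% of their change in bond order. The blind forecast that the transition state would be central does not hold: the transition state is early.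

We turn to the energies. Energies are given in electronic energy at ωB97M-V/def2-TZVP//B3LYP-D3(BJ)/def2-SVP in the gas phase, unless something else is named, and a barrier is counted from the separated molecules. What does it cost to bend each partner into its shape at the saddle point? The electronic distortion energy of partner B at B3LYP-D3(BJ)/def2-SVP in the gas phase, 7.5 kcal/mol, is smaller than that of partner A, 13.5 kcal/mol. Against that cost stands an electronic interaction energy of -14.5 kcal/mol between the two distorted partners at the transition state at B3LYP-D3(BJ)/def2-SVP in the gas phase.

A glance at the frontier orbitals belongs on the board as well. The gap from the HOMO of partner A to the LUMO of partner B at B3LYP-D3(BJ)/def2-SVP, 7.1 eV, is larger than the gap from the HOMO of partner B to the LUMO of partner A at B3LYP-D3(BJ)/def2-SVP, 4.8 eV.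

For the step from one end to the other, the calculation has a reaction energy in electronic energy between the separate, relaxed molecules of the two sides at ωB97M-V/def2-TZVP//B3LYP-D3(BJ)/def2-SVP in the gas phase that comes to -38.2 kcal/mol.

And now the height of the climb, the question we have left open. On the geometries optimised at B3LYP-D3(BJ)/def2-SVP, the saddle point's and those of the minima on both sides, the barrier in electronic energy above the separated molecules in the gas phase comes to 6.4 kcal/mol at B3LYP-D3(BJ)/def2-SVP, 14.6 kcal/mol at B3LYP-D3(BJ)/def2-TZVP, 9.7 kcal/mol at M06-2X/6-31G(d), 16.9 kcal/mol at M06-2X/def2-TZVP and 17.0 kcal/mol at ωB97M-V/def2-TZVP. The blind forecast of 21.0 kcal/mol for the barrier in electronic energy above the separated molecules at ωB97M-V/def2-TZVP//B3LYP-D3(BJ)/def2-SVP in the gas phase came out 4.0 kcal/mol too high.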